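`CCC(C)=[C:7]=[O:9].CC(C)[CH:2]=[C:3]=O`

Two bonds to make, C2-C7 and C3-O9, in `CCC(C)=[C:7]=[O:9].CC(C)[CH:2]=[C:3]=O>>CC/C(C)=[C:7]1\[O:9][C:3](=O)[C@@H:2]1C(C)C`. C2-C3 drops to a single bond, and C7-O9 drops to a single bond as well. Reading the right-hand side: C2 carries the isopropyl group, C3 keeps its carbonyl oxygen, and C7 keeps its double bond to the carbon bearing the ethyl and methyl groups. The product `CC/C(C)=C1\OC(=O)[C@@H]1C(C)C` holds a four-membered ring with one oxygen in it. As drawn, from left to right, this step is a [2+2] cycloaddition of two ketenes to a 4-alkylidene beta-lactone (the diketene type).

Questions for later me. How high is the saddle point between the separated molecules and that ring? Which number do I even mean by "the barrier", given that one saddle point can be quoted in several kinds of energy? How far does it shift with the level, and how far with the medium?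

Convention for these notes: the level is ωB97M-V/def2-TZVP//B3LYP-D3(BJ)/def2-SVP in the gas phase and the energies are given in electronic energy, unless something else is named; a barrier is counted from the separated molecules. The bare entry for this saddle point is a barrier of 22.1 kcal/mol in electronic energy above the separated molecules at ωB97M-V/def2-TZVP//B3LYP-D3(BJ)/def2-SVP in the gas phase.

Now the ladder of kinds, one rung at a time. The next rung carries a barrier of 23.1 kcal/mol in electronic energy with zero-point energy above the separated molecules at ωB97M-V/def2-TZVP//B3LYP-D3(BJ)/def2-SVP in the gas phase. Enthalpy comes after that, with a barrier of 22.6 kcal/mol in enthalpy above the separated molecules at ωB97M-V/def2-TZVP//B3LYP-D3(BJ)/def2-SVP in the gas phase. As a shift, going from electronic energy to enthalpy at B3LYP-D3(BJ)/def2-SVP in the gas phase moves the barrier, counted from the separated molecules, by 0.6 kcal/mol, which counts as about the same.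

Free energy is the next rung, and the calculation has a barrier of 35.9 kcal/mol in free energy (harmonic, 1 atm) above the separated molecules at ωB97M-V/def2-TZVP//B3LYP-D3(BJ)/def2-SVP in the gas phase. As a shift, going from electronic energy to free energy (harmonic, 1 atm) at B3LYP-D3(BJ)/def2-SVP in the gas phase raises the barrier, counted from the separated molecules, by 13.9 kcal/mol.

Then the soft vibrations. The treatment of low modes after Grimme gives each vibration an entropy between that of a harmonic oscillator and that of a free rotor, the softer the vibration the closer to the rotor, while zero-point energy and enthalpy stay harmonic. With it, the saddle point stands at a barrier of 36.7 kcal/mol in free energy (low modes after Grimme, 1 atm) above the separated molecules at ωB97M-V/def2-TZVP//B3LYP-D3(BJ)/def2-SVP in the gas phase. The shift entry reads the same way: going from electronic energy to free energy (low modes after Grimme, 1 atm) at B3LYP-D3(BJ)/def2-SVP in the gas phase raises the barrier, counted from the separated molecules, by 14.6 kcal/mol.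

Last rung, the standard state. The harmonic treatment has a barrier of 34.1 kcal/mol in free energy (harmonic, 1 M) above the separated molecules at ωB97M-V/def2-TZVP//B3LYP-D3(BJ)/def2-SVP in the gas phase. The Grimme treatment has a barrier of 34.8 kcal/mol in free energy (low modes after Grimme, 1 M) above the separated molecules at ωB97M-V/def2-TZVP//B3LYP-D3(BJ)/def2-SVP in the gas phase. For the shifts, going from electronic energy to free energy (harmonic, 1 M) at B3LYP-D3(BJ)/def2-SVP in the gas phase raises the barrier, counted from the separated molecules, by 12.0 kcal/mol. Likewise, going from electronic energy to free energy (low modes after Grimme, 1 M) at B3LYP-D3(BJ)/def2-SVP in the gas phase raises the barrier, counted from the separated molecules, by 12.7 kcal/mol.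

Next question: same geometries, other levels. On the geometries optimised at B3LYP-D3(BJ)/def2-SVP, the saddle point's and those of the minima on both sides, the barrier in electronic energy above the separated molecules in the gas phase comes to 20.4 kcal/mol at B3LYP-D3(BJ)/def2-SVP, 23.4 kcal/mol at M06-2X/6-311+G(d,p), 18.1 kcal/mol at PBE0-D3(BJ)/def2-SVP and 22.1 kcal/mol at ωB97M-V/def2-TZVP. Against the geometry's own level, in electronic energy in the gas phase, the change from B3LYP-D3(BJ)/def2-SVP to M06-2X/6-311+G(d,p)//B3LYP-D3(BJ)/def2-SVP raises the barrier, counted from the separated molecules, by 3.0 kcal/mol. And in electronic energy in the gas phase, the change from B3LYP-D3(BJ)/def2-SVP to PBE0-D3(BJ)/def2-SVP//B3LYP-D3(BJ)/def2-SVP lowers the barrier, counted from the separated molecules, by 2.3 kcal/mol.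

Last, the medium, with two continuum models for each of two solvents. For the one solvent, going from the gas phase to a conductor-like polarizable continuum model of acetonitrile at B3LYP-D3(BJ)/def2-SVP, in electronic energy, lowers the barrier, counted from the separated molecules, by 1.7 kcal/mol. Its second model: going from the gas phase to the SMD (solvation model based on density) continuum model of acetonitrile at B3LYP-D3(BJ)/def2-SVP, in electronic energy, lowers the barrier, counted from the separated molecules, by 1.6 kcal/mol. For the other solvent, going from the gas phase to a conductor-like polarizable continuum model of toluene at B3LYP-D3(BJ)/def2-SVP, in electronic energy, moves the barrier, counted from the separated molecules, by 0.9 kcal/mol, which counts as about the same. Its second model: going from the gas phase to the SMD (solvation model based on density) continuum model of toluene at B3LYP-D3(BJ)/def2-SVP, in electronic energy, moves the barrier, counted from the separated molecules, by 0.0 kcal/mol, which counts as about the same.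

Where does the step lead? It ends with a reaction energy in electronic energy between the minima at the two ends of the path at ωB97M-V/def2-TZVP//B3LYP-D3(BJ)/def2-SVP in the gas phase that comes to -31.4 kcal/mol. Beside it stands a reaction energy in electronic energy between the minima at the two ends of the path at B3LYP-D3(BJ)/def2-SVP in the gas phase that comes to -29.3 kcal/mol.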